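Which bonds does this step have to make, and which have to give way? You can read them off the drawing: `C[CH:6]=[N+:3]=[N-:4].C[C:2](C)=[N:7]C1CC1>>C[C@@H:6]1[N:3]=[N:4][N:7](C2CC2)[C:2]1(C)C`. Two bonds form, C6-C2 and N4-N7. C6-N3 drops to a single bond, and C2-N7 drops to a single bond. The step drawn here, read from left to right, is a 1,3-dipolar cycloaddition of a diazo compound to an imine.

Look at the partners. In the diazo compound, C6 carries a methyl group and a hydrogen, while N3 and N4 bear the formal plus and minus charges. In the imine, C2 carries two methyl groups and N7 carries the cyclopropyl group. The product has a five-membered ring of C6, N3, N4, N7 and C2, and none of its atoms has a formal charge.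

Where does the geometry come from? The saddle point and the minima on both sides were optimised at B3LYP-D3(BJ)/def2-SVP. At the saddle point, the reacting atoms form a ring of five atoms. Every other level here is a single point on those geometries. So you have two open questions. How high is the barrier? And how far does that number differ from level to level?

Now the energies. Unless something else is named, barriers are counted from the separated molecules and given in electronic energy, in the gas phase, at B3LYP-D3(BJ)/def2-SVP. For the step as optimised, the calculation gives a 17.8 kcal/mol barrier above the separated molecules, in electronic energy at B3LYP-D3(BJ)/def2-SVP in the gas phase. What does the next level say? A single point there yields a 20.2 kcal/mol barrier above the separated molecules, in electronic energy at M06-2X/6-311+G(d,p)//B3LYP-D3(BJ)/def2-SVP in the gas phase. Keep that basis set and change the functional, and you read a 20.6 kcal/mol barrier above the separated molecules, in electronic energy at ωB97X-D/6-311+G(d,p)//B3LYP-D3(BJ)/def2-SVP in the gas phase. And that functional on the remaining two basis sets? One single point comes out as a 20.6 kcal/mol barrier above the separated molecules, in electronic energy at ωB97X-D/def2-SVP//B3LYP-D3(BJ)/def2-SVP in the gas phase. The other comes out as a 23.1 kcal/mol barrier above the separated molecules, in electronic energy at ωB97X-D/def2-TZVP//B3LYP-D3(BJ)/def2-SVP in the gas phase.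

What about the product side? Take the levels in the same order. You begin with a reaction energy that comes to -25.6 kcal/mol between the separate, relaxed molecules of the two sides, in electronic energy at B3LYP-D3(BJ)/def2-SVP in the gas phase. Next stands a reaction energy that comes to -29.1 kcal/mol between the separate, relaxed molecules of the two sides, in electronic energy at M06-2X/6-311+G(d,p)//B3LYP-D3(BJ)/def2-SVP in the gas phase. Then you have a reaction energy that comes to -30.6 kcal/mol between the separate, relaxed molecules of the two sides, in electronic energy at ωB97X-D/6-311+G(d,p)//B3LYP-D3(BJ)/def2-SVP in the gas phase. The fourth entry is a reaction energy that comes to -33.3 kcal/mol between the separate, relaxed molecules of the two sides, in electronic energy at ωB97X-D/def2-SVP//B3LYP-D3(BJ)/def2-SVP in the gas phase. The fifth is a reaction energy that comes to -27.8 kcal/mol between the separate, relaxed molecules of the two sides, in electronic energy at ωB97X-D/def2-TZVP//B3LYP-D3(BJ)/def2-SVP in the gas phase.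

Back to the barrier: how large is each shift against the level of the geometry? Go through the single points once more. In electronic energy in the gas phase, the change from B3LYP-D3(BJ)/def2-SVP to M06-2X/6-311+G(d,p)//B3LYP-D3(BJ)/def2-SVP raises the barrier, counted from the separated molecules, by 2.4 kcal/mol. On that basis set, with the other functional, in electronic energy in the gas phase, the change from B3LYP-D3(BJ)/def2-SVP to ωB97X-D/6-311+G(d,p)//B3LYP-D3(BJ)/def2-SVP raises the barrier, counted from the separated molecules, by 2.8 kcal/mol. Next, in electronic energy in the gas phase, the change from B3LYP-D3(BJ)/def2-SVP to ωB97X-D/def2-SVP//B3LYP-D3(BJ)/def2-SVP raises the barrier, counted from the separated molecules, by 2.8 kcal/mol. Finally, in electronic energy in the gas phase, the change from B3LYP-D3(BJ)/def2-SVP to ωB97X-D/def2-TZVP//B3LYP-D3(BJ)/def2-SVP raises the barrier, counted from the separated molecules, by 5.3 kcal/mol.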